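`N[c:2]1[nH][cH:3][c:7](O)[cH:4]1`

An amino group sits on C2 and a hydroxyl group on C7 of the five-membered ring in `N[c:2]1[nH][cH:3][c:7](O)[cH:4]1>>N[C:2]12N[CH:3]1[C:7](O)=[CH:4]2`. A carbon-carbon bond forms, an aromatic carbon-carbon bond becomes a double bond, two aromatic carbon-carbon bonds become single bonds and two aromatic carbon-nitrogen bonds become single bonds: this pattern the step shares with the other members of its class, steps that start from one molecule, all from two public data sets, all recomputed at one level. In the steps of one class the same bonds change and the same ones share an atom; the members have at most 9 non-hydrogen atoms.

The reactant is a pyrrole, and going round the ring gives C2, the ring nitrogen with its hydrogen, C3, C7, C4 and back to C2. C2 and C3 are the two carbons flanking the ring nitrogen. C2 carries the amino group and has no hydrogen, while C3 has one hydrogen. C7 lies between C3 and C4 and carries the hydroxyl group. C4 has one hydrogen and lies between C7 and C2. In the reactant, C2 and C3 have no bond between them.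

Drawn with localised bonds, the ring has its double bonds at C2-C4 and C7-C3. In the step, C2-C3 forms. C2-C4 drops to a single bond, C7-C3 drops to a single bond, and C7-C4 rises to a double bond.

The product has two fused rings sharing the new C2-C3 bond: a three-membered ring of C2, C3 and the nitrogen, and a four-membered ring of C2, C3, C7 and C4. C2 now bears the amino group and three ring neighbours, and C3 bears its hydrogen and three ring neighbours.

The two barriers are taken from the minimum at the reactant end of the path; one level serves throughout, B3LYP-D3(BJ)/def2-SVP, for geometries and harmonic frequencies too; free energies are for an ideal gas at 1 atm, 298.15 K; in this class one molecule passes through the saddle point. To the electronic barrier are added the changes in zero-point energy and thermal enthalpy and the entropy term, which is minus the temperature times the change in entropy. This step's barrier: 84.4 kcal/mol in electronic energy, 82.9 kcal/mol in free energy; the correction is -1.5 kcal/mol. In the 58 steps counted for this class the median correction is -1.8 kcal/mol, four in five from -2.8 kcal/mol to -0.9 kcal/mol; this step's correction lies inside that range. A margin of 1.0 kcal/mol around the electronic barrier less 1.8 kcal/mol took in at least four in five of these steps: keep it for a further step. Here: 82.6 kcal/mol with the median correction, 82.9 kcal/mol by the calculation: 0.3 kcal/mol apart, inside the margin.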